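`[CH2:8]=[S+:6][O-:1].C[C:3]#[C:2]C(F)F`

The ring to keep in view has five atoms: C8, S6 and O1 from the sulfine, C3 and C2 from the alkyne. The step as drawn is `[CH2:8]=[S+:6][O-:1].C[C:3]#[C:2]C(F)F>>C[C:3]1=[C:2](C(F)F)[O:1][S:6][CH2:8]1`. As drawn, from left to right, this step is a 1,3-dipolar cycloaddition of a sulfine (a thiocarbonyl oxide) to an alkyne.

Going round the left side atom by atom: in `[CH2:8]=[S+:6][O-:1]`, C8 is the methylene end and is doubly bonded to S6. S6 carries the positive formal charge. O1 is singly bonded to S6 and carries the negative formal charge. So C8 and O1 are the two ends of a chain of three atoms, with S6 in the middle. In `C[C:3]#[C:2]C(F)F`, C3 and C2 share the triple bond. C3 carries the methyl group and C2 carries the difluoromethyl group.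

On the right, `C[C:3]1=[C:2](C(F)F)[O:1][S:6][CH2:8]1` has all five atoms in one ring: S6 is bonded to O1 and C8, O1 to C2, C2 to C3, and C3 to C8. S6 and O1 carry no formal charge there. Two bonds form, C8-C3 and O1-C2, so the methylene carbon ends up on the carbon with the methyl group, and the oxygen on the carbon with the difluoromethyl group. C8-S6 drops to a single bond. C3-C2 is drawn triple on the left and double on the right, and both substituents stay where they were. Along the path the bonds change in one stage.

Two conventions to fix for these notes. What follows is electronic energy at B3LYP-D3(BJ)/def2-SVP in the gas phase wherever nothing else is named, with each barrier counted from the complex of the two partners. Also, by bond order is meant the Wiberg bond order in the IAO basis, by charge the IAO charge.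

The atoms to watch are the two pairs that end up bonded. How far apart are C8 and C3, and O1 and C2, on the reactant side of the path? 1% into the stretch of the path in which the bonds change, the electronic energy at B3LYP-D3(BJ)/def2-SVP in the gas phase stands at 9.3 kcal/mol above the complex of the two partners; C8-C3 is 2.69 Å long (bond order 0.05), O1-C2 is 2.50 Å long (0.06).

Where does the transition state lie? The transition state lies at 36% of the stretch of the path in which the bonds change. Judged by how far the bond changes have come, the transition state is early.

How high is it? The calculation gives a barrier in electronic energy above the complex of the two partners at B3LYP-D3(BJ)/def2-SVP in the gas phase that comes to 18.9 kcal/mol. Right beside it stands a barrier in electronic energy above the complex of the two partners at ωB97M-V/def2-TZVP//B3LYP-D3(BJ)/def2-SVP in the gas phase that comes to 26.1 kcal/mol.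

Now C8-C3 and O1-C2 again, on the product side of the transition state: 98% into the stretch of the path in which the bonds change, the electronic energy at B3LYP-D3(BJ)/def2-SVP in the gas phase stands at 37.8 kcal/mol below the complex of the two partners; C8-C3 is 1.55 Å long (bond order 0.98), O1-C2 is 1.46 Å long (0.97).

Mind that the point at 98% of that stretch is not the path's end: its energy stands 19.6 kcal/mol above the minimum at the product end of the path. The step as a whole has a reaction energy in electronic energy between the minima at the two ends of the path at B3LYP-D3(BJ)/def2-SVP in the gas phase that comes to -57.4 kcal/mol. Oxidised sulfur needs a larger basis than def2-SVP. This step's reaction energy is better taken from ωB97M-V/def2-TZVP, which on the same geometries gives -46.9 kcal/mol.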